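`Fc1cc(F)cc(/[CH:6]=[CH:8]/[CH2:2][SiH3:7])c1`

What barrier does this step have in two kinds of calculation on one set of geometries, and what is there to allow for on a next step of its class? On the reacting atoms as drawn sit these groups: C2 is a methylene carbon that carries the silyl group, Si7 with its three hydrogens; C8, bonded to C2, bears one hydrogen; C6 bears one hydrogen and an aryl ring with two fluorine atoms, each meta to the ring carbon joined to C6. The reaction as drawn is `Fc1cc(F)cc(/[CH:6]=[CH:8]/[CH2:2][SiH3:7])c1>>Fc1cc(F)cc([C@H:6]([CH:8]=[CH2:2])[SiH3:7])c1`. As drawn, from left to right, this step is a 1,3-silyl shift of an allylsilane. The three carbons C2, C8 and C6 form an open chain. In the reactant its double bond lies between C8 and C6, is drawn trans, and stands directly on the aryl ring, while C2 is a saturated carbon. The silicon atom has one bond to carbon on each side of the arrow, and its three hydrogens stay on it. Four bonds change between the labelled atoms. Si7-C6 forms and Si7-C2 breaks. C2-C8 rises to a double bond and C8-C6 drops to a single bond. The aryl ring and its two fluorine atoms take no part in these changes. New in the product is a saturated stereocentre at C6, which bears the silyl group, the aryl ring, one hydrogen and a vinyl group; C2 is now the terminal methylene of that vinyl group, and the double bond stands one carbon away from the aryl ring. Geometries from B3LYP-D3(BJ)/def2-SVP; on them electronic energies in the gas phase, barriers from the reactant at its lowest located minimum. Between M06-2X/def2-TZVP and ωB97M-V/def2-TZVP this step's barrier moves by +1.9 kcal/mol: from 44.8 kcal/mol to 46.7 kcal/mol. Among the 135 steps of its class computed alike the median move is +1.6 kcal/mol; between +1.1 kcal/mol and +2.0 kcal/mol lie eight of ten: this step lies inside that span. Add the class's median to a barrier at M06-2X/def2-TZVP: in eight of ten or more of these steps the sum lay within 0.5 kcal/mol of the barrier at ωB97M-V/def2-TZVP; on a next step of the class allow for as much. For this step too the sum came within the allowance: 46.4 kcal/mol, 0.3 kcal/mol from its barrier at ωB97M-V/def2-TZVP; taken as it is, the barrier at M06-2X/def2-TZVP misses that at ωB97M-V/def2-TZVP by 1.9 kcal/mol; this step is itself among the 135 steps counted.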